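The step under discussion is `C[C@@H:5]1C[C:8](=O)[CH2:7][C:2]1=O>>O=[C:2]=[CH2:7].C[C@@H:5]1C[C:8]1=O`. In the reactant as drawn, C2 and C8 each carry a ketone oxygen, C7 carries two hydrogens and stands between those two carbonyl carbons, and C5, bonded to C2, carries a methyl group and one hydrogen. By its class are meant the steps of two public data sets, computed anew, that share its pattern of bonds formed, broken and changed in order between the same elements.

The reactant `C[C@@H:5]1C[C:8](=O)[CH2:7][C:2]1=O` is a five-membered carbon ring with two ketone groups, a cyclopentanedione bearing one methyl group. Its carbonyl carbons C2 and C8 are linked on one side through the methylene carbon C7 and on the other through C5 and an unlabelled methylene carbon. That unlabelled carbon is bonded to C5 and to C8 in the reactant and remains bonded to both in the product. No atom carries a formal charge in any of the three structures, and no hydrogen changes its carbon in the drawn step.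

One molecule gives two. Two ring bonds break, C5-C2 and C7-C8, and one new bond forms, C5-C8. The bond C7-C2 rises to a double bond. At the saddle point, C2, C5, C7 and C8 form a ring of four atoms.

The fragment holding C2 and C7 is ketene, `[CH2:7]=[C:2]=O`, in which C2 now bears two double bonds, one to its oxygen and one to C7. The other product, `C[C@@H:5]1C[C:8]1=O`, is a methylcyclopropanone: the new bond closes a three-membered ring of C5, C8 and the unlabelled methylene carbon.

On geometries from B3LYP-D3(BJ)/def2-SVP throughout: electronic energies in the gas phase, with barriers from the minimum at the reactant end of the path. Between B3LYP/def2-SVP and B3LYP-D3(BJ)/def2-SVP this step's barrier moves by 0.0 kcal/mol: from 96.5 kcal/mol to 96.5 kcal/mol. The 413 steps of its class computed alike show -0.5 kcal/mol in the median for that change, eight of ten between -1.3 kcal/mol and +0.1 kcal/mol: this step lies inside that span. A small median move, -0.5 kcal/mol: what counts on a next step of this class computed alike is the allowance, 0.8 kcal/mol around the barrier at B3LYP/def2-SVP with the median added: it held in eight of ten or more of these steps. For this step too the sum came within the allowance: 96.0 kcal/mol, 0.5 kcal/mol from its barrier at B3LYP-D3(BJ)/def2-SVP; with nothing added the two barriers lie 0.0 kcal/mol apart; this step is one of the 413 steps counted.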